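`C[C@H:6]([CH3:7])[N+:4](C)(C)[O-:1]`

Bonds to make and break, read straight off the drawing: H7-O1 is new, H7-C7 and C6-N4 are gone, in `C[C@H:6]([CH3:7])[N+:4](C)(C)[O-:1]>>C[CH:6]=[CH2:7].C[N:4](C)[OH:1]`. As drawn, from left to right, this step is a Cope elimination.

Left side: one molecule, `C[CH:6]([CH3:7])[N+:4](C)(C)[O-:1]`, an amine oxide. Note the formal charges: plus on N4, minus on O1. N4 also bears two methyl groups and an isopropyl group, attached through C6. At C6 there is one hydrogen and a methyl group next to C7. C7 is the other methyl carbon of that isopropyl group, and H7 is one of its three hydrogens.

Right side: two neutral molecules. The first is propene, `[CH2:7]=[CH:6]C`, with C6 as the inner alkene carbon and C7 as the methylene end. C7-C6 rises to a double bond. The second is a hydroxylamine, `C[N:4](C)[OH:1]`, where the former H7 sits on O1 and N4 carries no formal charge. N4 and C6 now belong to separate molecules.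

A reaction energy here is the product side's energy less the reactant side's, taken between the separate, relaxed molecules of the two sides; throughout this class one molecule becomes two; geometries, harmonic frequencies and energies are all computed at B3LYP-D3(BJ)/def2-SVP in the gas phase; each species counts as an ideal gas at 1 atm, 298.15 K. A correction of -16.6 kcal/mol leads from this step's reaction energy of 6.8 kcal/mol in electronic energy to -9.8 kcal/mol in free energy. The entropy term alone comes to -13.8 kcal/mol: two molecules move and turn freely where one did, and what was vibration is now free motion; the rest of the correction, -2.8 kcal/mol, is zero-point energy and thermal enthalpy. Taking every class together, over 8,144 computed steps in which one molecule becomes two, none larger than 24 non-hydrogen atoms, -15.1 kcal/mol is the median correction, and from -17.1 kcal/mol to -13.3 kcal/mol lie four in five; so a step of no known class is estimated by its electronic reaction energy less 15.1 kcal/mol, with 2.0 kcal/mol as the margin. That margin comes from the steps counted, most of which lose a small molecule, and does not hold for every class: many steps that split a molecule take off about 18 kcal/mol. Among 66 counted steps of this class the median correction is -17.1 kcal/mol; -18.4 kcal/mol to -16.2 kcal/mol holds four in five; the step told here stands inside that range. For a further step of the class: take 17.1 kcal/mol off its electronic reaction energy to obtain the one in free energy; margin 1.3 kcal/mol, as far as that range reaches from the median; a margin here is on the correction alone, not on the reaction energy's own accuracy. Worked on this step, the rule by the count of molecules gives -8.3 kcal/mol; computed: -9.8 kcal/mol; 1.5 kcal/mol apart, inside the count's margin of 2.0 kcal/mol. By the class's median, 6.8 kcal/mol less 17.1 kcal/mol, the estimate for this step is -10.3 kcal/mol: a gap of 0.5 kcal/mol to the computed -9.8 kcal/mol, inside the class's margin of 1.3 kcal/mol; on this step the class's rule is the closer of the two.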